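The bonds to make and break come straight from `[H]/N=C/[C:5](=C)[C:1](=C)/[C-:7]=[O+:4]/[H]>>[H]/N=C/[C:5](=C)[C:7]([OH:4])=[C:1]=C`: C7-C5 forms and C1-C5 breaks. Sorted by what happens to the bonds, this step stands with steps that start from one molecule, from a public data set, recomputed alike, in which likewise a carbon-carbon bond forms, a carbon-carbon bond breaks, a carbon-carbon single bond becomes a double bond and a carbon-oxygen double bond becomes a single bond. In the steps of one class the same bonds change and the same ones share an atom; the members have at most 10 non-hydrogen atoms. The reactant is one open chain with no ring in it. At one end stands an imine, its nitrogen carrying a hydrogen and its carbon bonded to C5. C5 carries a methylene by a double bond and is joined by a single bond to C1, which carries a second methylene by a double bond. C1 is also singly bonded to C7, so C5 and C7 are both neighbours of C1, and the new bond joins those two neighbours. C7 has no hydrogen, bears the formal negative charge and is double-bonded to O4. O4 bears the formal positive charge and a hydrogen. At the saddle point three of the four labelled atoms form a ring, and the other one lies outside it. C7-O4 drops to a single bond and C7-C1 rises to a double bond. New in the product are the hydroxyl group at C7, the bond from C7 to C5, and an allene running from C7 through C1 to the methylene end, with both formal charges gone. Geometries from B3LYP-D3(BJ)/def2-SVP; on them electronic energies in the gas phase, barriers from the minimum at the reactant end of the path. From B3LYP-D3(BJ)/def2-SVP to ωB97M-V/def2-TZVP this step's barrier goes from 30.0 kcal/mol to 33.7 kcal/mol: by +3.7 kcal/mol. The 62 steps of its class computed alike show +2.4 kcal/mol in the median for that change, eight of ten between +0.4 kcal/mol and +3.7 kcal/mol: this step lies at the upper edge of that span. For a next step computed alike expect the barrier at ωB97M-V/def2-TZVP within 2.0 kcal/mol of its barrier at B3LYP-D3(BJ)/def2-SVP plus the class's median: it held in eight of ten or more of these steps. Taken as it is, this step's barrier at B3LYP-D3(BJ)/def2-SVP misses the one at ωB97M-V/def2-TZVP by 3.7 kcal/mol; with the median added the sum reads 32.4 kcal/mol and misses by 1.3 kcal/mol: within the allowance. The 62 steps counted include this step.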